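Bonds to make and break in `C1C[C:4](=[O+:8][O-:3])C1.C1CC1C[NH2:6]>>C1C[C:4]([O:8][OH:3])([NH:6]CC2CC2)C1`: C4-N6 forms, O3-H6 forms, N6-H6 breaks. As drawn, from left to right, this step is an addition of an N-H bond across a carbonyl oxide.

Left side, the carbonyl oxide: a cyclobutane ring with C4 as one of its four ring atoms. C4 is double-bonded to O8, which carries a formal plus charge, and O8 is bonded to the terminal O3, which carries a formal minus charge. C4 has no hydrogen; its other two bonds go to ring methylene carbons. The partner is cyclopropylmethylamine: a neutral N6 with two hydrogens, H6 being one of them, and a methylene carbon linking N6 to a three-membered ring.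

Right side: one neutral molecule with no formal charges anywhere. C4-O8 drops to a single bond, and C4 now has four single bonds, with O8 and N6 as its two neighbours outside the ring. H6 passes from N6 to O3, which makes the oxygen chain on C4 a hydroperoxy group. N6 ends up bonded to C4, to the methylene carbon of the cyclopropylmethyl group and to its remaining hydrogen.

The comparison is of electronic energies in the gas phase; both levels are run on one set of geometries, from B3LYP-D3(BJ)/def2-SVP; each reaction energy is taken between the separate, relaxed molecules of the two sides. This step's reaction energy is -51.2 kcal/mol at M06-2X/def2-TZVP and -50.4 kcal/mol at ωB97M-V/def2-TZVP, a shift of +0.8 kcal/mol. In this class, with 41 steps counted, the median shift is +0.9 kcal/mol, with eight of ten between +0.4 kcal/mol and +1.6 kcal/mol; this step is among those counted and lies inside that span. For a further step in this class, the class's rule gives that step's reaction energy at ωB97M-V/def2-TZVP as the one at M06-2X/def2-TZVP plus 0.9 kcal/mol, give or take 0.7 kcal/mol (how far that span reaches from its median); what the margin covers is the shift's spread among the counted steps, not the error of either level; 0.7 kcal/mol of margin on a median of 0.9 kcal/mol is more than half: what carries to a further step is the direction of the shift more than its size. Applied to this step, the rule turns -51.2 kcal/mol into -50.3 kcal/mol (plus 0.9 kcal/mol), where ωB97M-V/def2-TZVP gives -50.4 kcal/mol; the difference, 0.1 kcal/mol, is inside the margin; if the 0.9 kcal/mol is left out, the gap comes to 0.8 kcal/mol.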